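The 4-pyridyl member: `CC(C)(C)[C:10]1=[C:8](c2ccncc2)[C:1](=[O:6])[C:3](=[O:2])[O:5]1>>CC(C)(C)[C:10]([C:8](c1ccncc1)=[C:1]=[O:6])=[O:5].[C-:3]#[O+:2]`. The 2-furyl member: `CC(C)(C)[C:10]1=[C:8](c2ccco2)[C:1](=[O:6])[C:3](=[O:2])[O:5]1>>CC(C)(C)[C:10]([C:8](c1ccco1)=[C:1]=[O:6])=[O:5].[C-:3]#[O+:2]`. The pair shown is made of two reactions of a single class: from left to right as drawn, a loss of carbon monoxide from a furan-2,3-dione to an alpha-oxoketene each time.

Both reactions have on the left-hand side a five-membered ring with two adjacent carbonyl groups and a tert-butyl group. Round this ring run the oxygen O5, the carbonyl carbons C3 and C1, and the alkene carbons C8 and C10, with C10 joined back to O5. C3 carries O2, C1 carries O6, and the tert-butyl group stands on C10. The right-hand side of the 4-pyridyl member and of the 2-furyl member holds two molecules: an open-chain alpha-oxoketene and carbon monoxide. The bond changes are the same in both. O5-C3 breaks and C3-C1 breaks, leaving C3 and O2 as carbon monoxide, in which C3-O2 rises to a triple bond. O5-C10 rises to a double bond, giving a ketone carbonyl at C10. C8-C10 drops to a single bond. C1-C8 rises to a double bond, giving the ketene chain of C8, C1 and O6. Every bond on the right-hand side joins atoms already bonded on the left-hand side. The one group changed is the ring on C8: a 4-pyridyl group in the 4-pyridyl member, a 2-furyl group in the 2-furyl member. On the left-hand side it sits on the ring carbon C8; on the right-hand side it sits on the same atom, now the chain carbon between the ketene carbon C1 and the ketone carbon C10. On both sides, then, the group stands directly on an atom whose bonds change.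

Neither the kind of energy nor the level changes: each number is an electronic reaction energy at B3LYP-D3(BJ)/def2-SVP; right-hand side less left-hand side, taken between the separate, relaxed molecules of the two sides: that is either member's reaction energy; the same structures, those optimised in the gas phase, are used in both media; lower means further towards the negative; at 1.0 kcal/mol or less apart, two reaction energies are too close to call. The 4-pyridyl member's reaction energy in the gas phase amounts to 22.0 kcal/mol, the 2-furyl member's to 24.6 kcal/mol: the 4-pyridyl member is lower in reaction energy by 2.6 kcal/mol. In a conductor-like polarizable continuum model of acetonitrile, 24.4 kcal/mol is computed as the reaction energy of the 4-pyridyl member, 25.8 kcal/mol as that of the 2-furyl member, so that the 4-pyridyl member lies 1.4 kcal/mol lower. Subtracting the 4-pyridyl member's reaction energy from the 2-furyl member's gives the energy of a formal exchange: the 2-furyl member's reaction forwards, the 4-pyridyl member's backwards. From the gas phase to the conductor-like model of acetonitrile, +2.4 kcal/mol is the shift of the 4-pyridyl member's reaction energy and +1.2 kcal/mol that of the 2-furyl member's: the difference goes from +2.6 kcal/mol to +1.4 kcal/mol, a change of 1.2 kcal/mol. For 341 pairs from 235 reactions of the class, the median sizes are 1.7 kcal/mol for the shift of a reaction energy and 0.4 kcal/mol for the change of a difference; in eight pairs out of ten the change stays at 1.0 kcal/mol or less; ranking is possible in the gas phase for 196 pairs: in the conductor-like model of acetonitrile the ranking comes out the same in 185, opposite in 1, too close to call in 10; this pair was itself counted. Given a further pair from this class, the difference in the conductor-like model of acetonitrile can be put equal to the one in the gas phase, a rule that is off by 1.0 kcal/mol or less eight times out of ten; of the 196 ranked pairs the ranking survives in 185; one reaction energy alone shifts by 1.7 kcal/mol in the median, at least double the 0.4 kcal/mol of a difference; the counts compare one setting with the other and give no verdict on the continuum model. This pair's own difference changes by 1.2 kcal/mol between the two settings, outside the rule's 1.0 kcal/mol; the ranking is the same both times: the 4-pyridyl member lies lower in the gas phase and in the conductor-like model of acetonitrile.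

How often such an estimate holds was counted on some computed cases of the class; for further cases it may hold less often.

On the same geometries the more reliable ωB97M-V/def2-TZVP gives gas-phase reaction energies of +16.0 kcal/mol for the 4-pyridyl member and +16.0 kcal/mol for the 2-furyl member. By those values the two reaction energies are too close to rank. In acetonitrile, by the same solvent shifts as above, they become +18.4 kcal/mol for the 4-pyridyl member and +17.2 kcal/mol for the 2-furyl member, so there the 2-furyl member has the lower reaction energy, the reverse of the order found above.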